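`Br[C:9]#[N+:2][O-:1].CC/[CH:3]=[CH:7]\C`

Student: How high is the barrier of this cycloaddition, and how does the number depend on the level that is named with it?

Tutor: Begin with the ring in which the bonds change. At the saddle point the reacting atoms O1, N2, C9, C7 and C3 form a ring of five atoms. Three of them come from `Br[C:9]#[N+:2][O-:1]`, where O1 carries the negative formal charge, N2 the positive one, and C9 bears the bromine. The other two, C3 and C7, are the carbons of the double bond in `CC/[CH:3]=[CH:7]\C`; C3 bears the ethyl group and C7 the methyl group.

Now read the product, `CC[C@H:3]1[O:1][N:2]=[C:9](Br)[C@H:7]1C`. C9-C7 forms and O1-C3 forms, two new bonds that tie the two molecules into one. The triple bond C9-N2 drops to a double bond, and C7-C3 drops to a single bond. That is the whole step as drawn.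

The saddle point and the minima on both sides of it were optimised at B3LYP-D3(BJ)/def2-SVP, and each of the other levels is a single point on those structures. What stays open is this: how high is the climb at the level of the geometries, what does each of the other three levels give, and by how much does each differ from the first?

A convention comes before any energy: energies are given in electronic energy at B3LYP-D3(BJ)/def2-SVP in the gas phase, unless something else is named, and a barrier is counted from the separated molecules. To begin, the calculation finds a barrier of 5.1 kcal/mol in electronic energy above the separated molecules at B3LYP-D3(BJ)/def2-SVP in the gas phase. Next comes a barrier of 10.0 kcal/mol in electronic energy above the separated molecules at B3LYP/6-31G(d)//B3LYP-D3(BJ)/def2-SVP in the gas phase. Then the result is a barrier of 8.6 kcal/mol in electronic energy above the separated molecules at M06-2X/6-31G(d)//B3LYP-D3(BJ)/def2-SVP in the gas phase. The series closes with a barrier of 12.7 kcal/mol in electronic energy above the separated molecules at M06-2X/def2-TZVP//B3LYP-D3(BJ)/def2-SVP in the gas phase.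

The energy of the whole step is a separate matter. Here the computed result is a reaction energy in electronic energy between the separate, relaxed molecules of the two sides at B3LYP-D3(BJ)/def2-SVP in the gas phase that comes to -52.7 kcal/mol. Beside it stands a reaction energy in electronic energy between the separate, relaxed molecules of the two sides at B3LYP/6-31G(d)//B3LYP-D3(BJ)/def2-SVP in the gas phase that comes to -51.6 kcal/mol. Then there is a reaction energy in electronic energy between the separate, relaxed molecules of the two sides at M06-2X/6-31G(d)//B3LYP-D3(BJ)/def2-SVP in the gas phase that comes to -65.1 kcal/mol. Finally we have a reaction energy in electronic energy between the separate, relaxed molecules of the two sides at M06-2X/def2-TZVP//B3LYP-D3(BJ)/def2-SVP in the gas phase that comes to -56.7 kcal/mol.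

Now the shifts of the barrier, in the same order of levels. Set against B3LYP-D3(BJ)/def2-SVP, B3LYP/6-31G(d)//B3LYP-D3(BJ)/def2-SVP raises the barrier, counted from the separated molecules, by 4.9 kcal/mol, both in electronic energy in the gas phase. Set against B3LYP-D3(BJ)/def2-SVP, M06-2X/6-31G(d)//B3LYP-D3(BJ)/def2-SVP raises the barrier, counted from the separated molecules, by 3.6 kcal/mol, both in electronic energy in the gas phase. Set against B3LYP-D3(BJ)/def2-SVP, M06-2X/def2-TZVP//B3LYP-D3(BJ)/def2-SVP raises the barrier, counted from the separated molecules, by 7.6 kcal/mol, both in electronic energy in the gas phase.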